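A: On seeing `C[c:7]1o[c:5](O)[cH:2][c:9]1N` and `C[C@@:7]12O[C@:5]1(O)[CH:2]=[C:9]2N`, the forecaster thought of a ring closure across the oxygen. In the drawn structures C5 and C7 both flank the ring oxygen, and the C5-C7 bond forms. No bond breaks. The product has a three-membered ring with the oxygen, fused to a four-membered carbon ring.

B: Which groups end up where?

A: The hydroxy group stands on C5, the methyl group on C7, the amino group on C9. C2 carries the hydrogen. As drawn, the product keeps one carbon-carbon double bond in the four-membered ring.

B: What did the forecaster make of the cost?

A: The forecaster reasoned that the five-membered ring would give up its stabilised pi system for a single new sigma bond. It reasoned that two small rings with acute angles would make the product a high-lying isomer. The barrier was expected to sit above that reaction energy. The forecaster thought the hydroxy and methyl groups would help the oxygen-bearing ring carbons somewhat, so it expected a barrier a little under that of an unsubstituted ring. The amino group was expected to add little beyond that.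

B: And the look of the saddle point?

A: The forecaster argued that a costly closure should have a transition state like the product. It expected the new bond to be largely made there, and it expected the distance to lie nearer the product value.

B: Then to the calculation. What is the convention for the energies?

A: For everything that comes now, the level is ωB97M-V/def2-TZVP//B3LYP-D3(BJ)/def2-SVP in the gas phase and the energies are given in electronic energy, unless something else is named; a barrier is counted from the minimum at the reactant end of the path. The minima at the ends of the path are separated by a reaction energy of 55.5 kcal/mol in electronic energy between the minima at the two ends of the path at ωB97M-V/def2-TZVP//B3LYP-D3(BJ)/def2-SVP in the gas phase.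

B: How high is the climb?

A: The closure has a barrier of 77.9 kcal/mol in electronic energy above the minimum at the reactant end of the path at ωB97M-V/def2-TZVP//B3LYP-D3(BJ)/def2-SVP in the gas phase. On that height, the blind forecast of 58.0 kcal/mol for the barrier in electronic energy above the minimum at the reactant end of the path at ωB97M-V/def2-TZVP//B3LYP-D3(BJ)/def2-SVP in the gas phase lies 19.9 kcal/mol under the calculated value.

B: What about the geometry of the new bond?

A: The optimised saddle point, where the reacting atoms C5 and C7 form a ring of three with the bridging oxygen, shows a C5-C7 distance of 1.86 Å at the transition state; the bicycle has a C5-C7 distance of 1.46 Å at the product end of the path. The blind forecast of 1.88 Å for C5-C7 at the transition state is 0.02 Å longer than the calculated value and counts as a hit.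

B: A distance is one yardstick. How are bond orders counted?

A: Here charges are IAO charges and bond orders are Wiberg bond orders in the IAO basis, at B3LYP-D3(BJ)/def2-SVP. The analysis finds a bond order of 0.39 for C5-C7 at the transition state, and C5-C7 stands at 36% of its change in bond order. The carbon frame shows a bond order of 1.01 for C5-C2, a bond order of 1.40 for C9-C2 and a bond order of 1.12 for C7-C9.

B: Does the path have separate phases?

A: By the computed bond orders, along the path the bonds change in one stage.

B: Where on the path does the saddle point stand?

A: As to its position, the blind forecast that the transition state would be late does not hold: the transition state is early.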